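The question is how high the barrier of the step `C[S:9][O:3][C@H:5](C1CC1)[C:2]#[CH:7]>>C[S@:9]([CH:7]=[C:2]=[CH:5]C1CC1)=[O:3]` stands and what its transition state looks like.

The forecaster could see the two structures, the bonds that change, the level and the medium, and it could see no number of the calculation. The step drawn here, read from left to right, is a [2,3]-sigmatropic rearrangement of a propargylic sulfenate to an allenyl sulfoxide.

On the left, S9 carries a methyl group and is bound to O3. O3 is bound to C5, which also bears a hydrogen, a cyclopropyl ring and the alkyne running through C2 to the terminal C7. On the right, S9 carries the same methyl group, is bound to C7 and has O3 as a doubly bound oxygen. C5, C2 and C7 now form an allene, with the cyclopropyl ring still on C5 and one hydrogen each on C5 and C7. As drawn, C7-S9 forms and C5-O3 breaks. The reacting atoms S9, O3, C5, C2 and C7 form a ring of five atoms at the transition state. The methyl group and the cyclopropyl ring stand outside that ring.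

The forecaster reasoned that the step would be strongly downhill. It argued that the sulfoxide sulfur-oxygen bond would be much stronger than the sulfenate oxygen-sulfur linkage. The forecaster thought that the new carbon-sulfur bond would be a good one and that the lost carbon-oxygen bond would be weak. The forecaster concluded that the transition state should be early because the step would be so exothermic. It pictured the carbon-oxygen bond as only modestly stretched there and the forming carbon-sulfur bond as still long. The soft sulfur centre should let bond formation to C7 begin at long range, and that should lower the barrier. The forecaster expected a low barrier. It guessed a figure for that barrier and for each of the two changing lengths.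

Now to the calculation. The level is ωB97M-V/def2-TZVP//B3LYP-D3(BJ)/def2-SVP in the gas phase, the energies are given in electronic energy and a barrier is counted from the minimum at the reactant end of the path, unless something else is named. The saddle point on this path has a single imaginary frequency of 267i cm-1. The path has a single stage. For the height of the step, the calculation gives a barrier that comes to 22.7 kcal/mol in electronic energy above the minimum at the reactant end of the path at ωB97M-V/def2-TZVP//B3LYP-D3(BJ)/def2-SVP in the gas phase. The blind forecast of 19.0 kcal/mol for the barrier in electronic energy above the minimum at the reactant end of the path at ωB97M-V/def2-TZVP//B3LYP-D3(BJ)/def2-SVP in the gas phase turned out 3.7 kcal/mol too low. The whole step carries a reaction energy that comes to -3.4 kcal/mol in electronic energy between the minima at the two ends of the path at ωB97M-V/def2-TZVP//B3LYP-D3(BJ)/def2-SVP in the gas phase. At this level, the step is less downhill than the forecaster expected.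

Next comes the geometry of the two bonds drawn as changing. The carbon-oxygen bond shows C5-O3 measuring 1.43 Å at the reactant end of the path and then C5-O3 measuring 1.92 Å at the transition state. The forecast of 1.95 Å for C5-O3 turned out 0.03 Å too long, which counts as a hit. The new bond to sulfur has C7-S9 measuring 1.84 Å at the product end of the path, against C7-S9 measuring 2.41 Å at the transition state. The forecast of 2.45 Å for C7-S9 turned out 0.04 Å too long, which counts as a hit. Of the stretching of the two forming and breaking bonds in the imaginary mode, C5-O3 makes up 55%.

How far have the bonds come at the saddle point, and where does the charge sit? Charges are IAO charges and bond orders are Wiberg bond orders in the IAO basis, at B3LYP-D3(BJ)/def2-SVP. The oxygen O3 starts with a charge of -0.50 e on O3 at the reactant end of the path and reaches a charge of -0.66 e on O3 at the transition state. The sulfur S9 starts with a charge of 0.32 e on S9 at the reactant end of the path and reaches a charge of 0.64 e on S9 at the transition state. The two bonds drawn as changing have a bond order of 0.33 for C7-S9 and a bond order of 0.45 for C5-O3. The other three bonds of the ring show a bond order of 1.34 for C2-C5, a bond order of 1.12 for O3-S9 and a bond order of 2.45 for C7-C2. C7-S9 has made 41% of its change in bond order, and C5-O3 has made 52% of its change in bond order. The two forming and breaking bonds have made 47% of their change in bond order on average. The blind forecast that the transition state would be early does not hold: the saddle point is central.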